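`C[C:3]([O:4][C@H:5](c1ccoc1)[CH:9]=[CH2:1])=[CH2:6]>>C[C:3](=[O:4])[CH2:6][CH2:1]/[CH:9]=[CH:5]/c1ccoc1`

`C[C:3]([O:4][C@H:5](c1ccco1)[CH:9]=[CH2:1])=[CH2:6]>>C[C:3](=[O:4])[CH2:6][CH2:1]/[CH:9]=[CH:5]/c1ccco1`

As drawn, from left to right, either reaction is a Claisen-type [3,3]-sigmatropic rearrangement of an allyl vinyl or allyl aryl ether, sulfide or amine.

The single change between the two starting ethers is the point at which the furan ring is attached. In the 3-furyl member, C5 is joined to a ring carbon that has no bond to the ring oxygen. In the 2-furyl member, C5 is joined to a ring carbon bonded directly to that oxygen. Either way, the furyl group sits on C5, an atom of the bond that breaks. Everything else in the two molecules is the same. O4 links C5 to C3. C3 carries a methyl group and a double bond to the methylene end C6. C5 also carries a vinyl group, in which C9 is double-bonded to the terminal C1. In both reactions, C6-C1 forms and O4-C5 breaks. C3-O4 rises to a double bond, and so does C5-C9. C6-C3 drops to a single bond, and so does C9-C1. Each product is an open-chain methyl ketone: C3 is the carbonyl carbon, C6 and C1 are adjoining methylene groups, and C9 and C5 form a trans double bond with the furyl group on C5.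

One set of geometries, from B3LYP-D3(BJ)/def2-SVP, serves both levels; a barrier means, for both members, the height above the reactant at its lowest located minimum; which barrier is the lower is said only for gaps over 1.0 kcal/mol; the numbers compared are electronic energies in the gas phase.

The 3-furyl member comes to a barrier of 22.6 kcal/mol at B3LYP-D3(BJ)/def2-SVP, the 2-furyl member to one of 21.2 kcal/mol; between the two lies a gap of 1.4 kcal/mol, the 2-furyl member being the lower.

At ωB97M-V/def2-TZVP one finds a barrier of 28.8 kcal/mol for the 3-furyl member and of 28.6 kcal/mol for the 2-furyl member: 0.2 kcal/mol apart, and so too close to call.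

The barriers move by +6.2 kcal/mol for the 3-furyl member and by +7.4 kcal/mol for the 2-furyl member between B3LYP-D3(BJ)/def2-SVP and ωB97M-V/def2-TZVP; the 2-furyl member's barrier less the 3-furyl member's makes a gap of -1.4 kcal/mol before the change and of -0.2 kcal/mol after, a move of 1.2 kcal/mol.

Among 1,459 counted pairs that 1,490 reactions of the class form, 6.2 kcal/mol is the median size of a barrier's move and 0.5 kcal/mol that of a gap's; eight of ten gaps move by 1.1 kcal/mol or less; of the 841 pairs whose gap is called at B3LYP-D3(BJ)/def2-SVP, the order at ωB97M-V/def2-TZVP is the same in 701, the reverse in 2 and too close to call in 138; this pair is one of those counted.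

When a further pair of the class is taken up, the gap at B3LYP-D3(BJ)/def2-SVP stands for the gap at ωB97M-V/def2-TZVP, give or take 1.1 kcal/mol in eight cases of ten; the barriers themselves move at least twice as far: 6.2 kcal/mol in the median against 0.5 kcal/mol; none of these numbers says how accurate either level is.

This pair's own move of the gap, 1.2 kcal/mol, lies beyond the 1.1 kcal/mol that covers eight cases of ten; the order of the two is called at B3LYP-D3(BJ)/def2-SVP and too close to call at ωB97M-V/def2-TZVP.

How often such an estimate holds was counted on some computed cases of the class; for further cases it may hold less often.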